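Seeing the two structures, the forecaster thought of a dipole adding across a triple bond, with both new bonds made in a single step. The drawn reaction is `O[CH:1]=[N+:4]=[N-:9].[CH:3]#[CH:7]>>O[CH:1]1[CH:3]=[CH:7][N:9]=[N:4]1`. To fix the names: partner A is `[N-:9]=[N+:4]=[CH:1]O`, which bears C1, N4 and N9, and partner B is `[CH:3]#[CH:7]`, which bears C3 and C7. Reading the drawings, C1 carries the hydroxyl group and is joined to N4, and N4 is joined to the terminal N9. C1-C3 forms and C7-N9 forms, so a ring of five atoms closes from C1, C3, C7, N9 and N4.

Now the reasoning, kept short for later. The forecaster reasoned that the hydroxyl group on the dipole carbon would push electron density toward that carbon end. It reasoned that electrons should flow mainly from the dipole to the alkyne. The forecaster judged the alkyne to be unactivated and symmetric, so it expected a poor electronic match between the two molecules. The barrier was therefore expected to be that of an ordinary diazo compound with a plain alkyne, somewhat reduced by the hydroxyl group. On geometry, the forecaster argued that the carbon-carbon contact should be the tighter one at the saddle point. It thought the nitrogen end would be the weaker nucleophile, so the carbon-nitrogen contact was expected to stay longer. The forecaster assumed that the reaction would release a good deal of energy and that both new bonds would still be stretched at the top, so it expected an early transition state.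

Next, what the calculation gives, starting with the shape of the path: the path runs in one stage. The saddle point shows 2.46 Å for C7-N9 and 2.31 Å for C1-C3 at the transition state. For reference, the finished ring has C7-N9 measuring 1.45 Å at the product end of the path and C1-C3 measuring 1.51 Å.

A note on definitions before going on: the charges are IAO charges and the bond orders are of Wiberg's kind, in the IAO basis, at B3LYP-D3(BJ)/def2-SVP. With those in hand, the bond order of C7-N9 at the transition state, 0.19, and that of C1-C3, 0.24, are about the same. Counted as progress, the two forming bonds have made 21% of their change in bond order on average at the transition state. The bonds already present in the starting molecules are worth a look too, and the calculation gives a C7-C3 bond order of 2.71 and an N4-N9 bond order of 2.28.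

Which way does the charge go? By the calculation, partner A has given up 0.10 e of charge at the transition state. On the frontier orbitals, the gap from the HOMO of partner B to the LUMO of partner A at B3LYP-D3(BJ)/def2-SVP, 6.3 eV, is smaller than the gap from the HOMO of partner A to the LUMO of partner B at B3LYP-D3(BJ)/def2-SVP, 6.7 eV.

Now the energies. The convention for these notes: energies are given in electronic energy at ωB97M-V/def2-TZVP//B3LYP-D3(BJ)/def2-SVP in the gas phase, unless something else is named, and a barrier is counted from the separated molecules. The calculation gives an 8.2 kcal/mol barrier in electronic energy above the separated molecules at ωB97M-V/def2-TZVP//B3LYP-D3(BJ)/def2-SVP in the gas phase. To see how the answer depends on the method, the same saddle point gives a barrier in electronic energy above the separated molecules in the gas phase of 4.6 kcal/mol at B3LYP-D3(BJ)/def2-SVP, 9.2 kcal/mol at M06-2X/def2-TZVP and 8.2 kcal/mol at ωB97M-V/def2-TZVP. The climb can also be split into what it costs to bend each molecule into its saddle-point shape and what the two bent molecules get back from each other. On the cost side, the electronic distortion energy of partner A at B3LYP-D3(BJ)/def2-SVP in the gas phase, 10.6 kcal/mol, is larger than that of partner B, 4.8 kcal/mol. On the return side the calculation gives an electronic interaction energy of -10.7 kcal/mol between the two distorted partners at the transition state at B3LYP-D3(BJ)/def2-SVP in the gas phase.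

Verdicts, one item at a time. On the height of the climb: the blind forecast of 17.0 kcal/mol for the barrier in electronic energy above the separated molecules at ωB97M-V/def2-TZVP//B3LYP-D3(BJ)/def2-SVP in the gas phase came out 8.8 kcal/mol too high. On the carbon-nitrogen contact: the blind forecast of 2.50 Å for C7-N9 at the transition state came out 0.04 Å too long, which counts as a hit. On the carbon-carbon contact: the forecast of 2.20 Å for C1-C3 came out 0.11 Å too short, which counts as a hit. On the look of the saddle point: the blind forecast that the transition state would be early holds: the transition state is early.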